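`F[C:9]([CH:2]=[CH2:6])=[CH2:1].Clc1ccccc1[CH:4]=[O:3]`

Both reactions start from the same aldehyde, `[O:3]=[CH:4]c1ccccc1Cl`, whose C4 and O3 are the reacting atoms and whose ring carries a chlorine beside the aldehyde group. The partner is a diene with a halogen on C9. For the fluoro member the reaction as drawn is `F[C:9]([CH:2]=[CH2:6])=[CH2:1].Clc1ccccc1[CH:4]=[O:3]>>F[C:9]1=[CH:2][CH2:6][C@H:4](c2ccccc2Cl)[O:3][CH2:1]1`. The bromo member has bromine on C9, in `[CH2:6]=[CH:2][C:9](=[CH2:1])Br`, and every other atom stays as it was. The new bonds are C6-C4 and C1-O3, and they close a six-membered ring. In the drawn product C2-C9 rises to a double bond, while C6-C2, C9-C1 and C4-O3 each drop to a single bond. C9 itself takes part in neither new bond, yet it stands directly next to C1, one of the reacting ends.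

From the structures alone, the forecaster reasoned that the step would build positive charge on the ends of the fragment C2, C9, C1 and negative charge on O3. The halogen would then stand at the centre of that fragment, where a lone-pair donor could give no help. It reasoned that only the inductive pull through the bonds would remain. The forecaster thought fluorine would withdraw much more strongly than bromine and would destabilise the developing cationic character. Bromine was thought to withdraw less and to steady nearby charge with its diffuse lone pairs. The forecaster expected the bromo member to have the lower barrier. The gap should be limited by the position of the halogen, which would be the one least coupled to the bond-forming ends.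

What follows is electronic energy at ωB97M-V/def2-TZVP on geometries from B3LYP-D3(BJ)/def2-SVP in the gas phase, with each barrier counted from the separated molecules, wherever nothing else is named. The blind forecast that the bromo member would have the lower barrier holds: the barrier in electronic energy above the separated molecules at ωB97M-V/def2-TZVP//B3LYP-D3(BJ)/def2-SVP in the gas phase for the bromo member, 23.9 kcal/mol, is lower than that for the fluoro member, 26.9 kcal/mol. The barrier in electronic energy above the separated molecules at ωB97M-V/def2-TZVP//B3LYP-D3(BJ)/def2-SVP in the gas phase of the fluoro member lies 3.0 kcal/mol above that of the bromo member. For the size of that gap, the blind forecast of 1.5 kcal/mol for the gap by which the bromo member would lie below the other, both barriers taken in electronic energy above the separated molecules at ωB97M-V/def2-TZVP//B3LYP-D3(BJ)/def2-SVP in the gas phase, came out 1.5 kcal/mol too small, which counts as a hit.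

The reacting atom next to the halogen is C1, and the bond it forms is C1-O3; its partner bond is C6-C4. By bond order is meant the Wiberg bond order in the IAO basis, at B3LYP-D3(BJ)/def2-SVP. The two members are about the same in the C6-C4 distance, the C1-O3 distance, the mean share of their change in bond order that the two forming bonds have made and the synchronicity, all at the transition state. C6-C4 and C1-O3 are about equally far along at the transition state of the bromo member. The transition state is central in both members.

The step ends in `FC1=CC[C@H](c2ccccc2Cl)OC1` for the fluoro member and in `Clc1ccccc1[C@H]1CC=C(Br)CO1` for the bromo member. For these two endpoints, the reaction energy in electronic energy between the separate, relaxed molecules of the two sides at ωB97M-V/def2-TZVP//B3LYP-D3(BJ)/def2-SVP in the gas phase for the bromo member, -27.6 kcal/mol, is lower than that for the fluoro member, -25.1 kcal/mol. Finally, the barrier in electronic energy above the separated molecules at B3LYP-D3(BJ)/def2-SVP in the gas phase for the bromo member, 18.2 kcal/mol, is lower than that for the fluoro member, 21.3 kcal/mol.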